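`O=[N+]([O-])c1cccc([C:6]([CH:2]=[C:7]=[O:10])=[O:4])c1.[CH2:8]=[O:3]>>O=[N+]([O-])c1cccc([C:6]2=[CH:2][C:7](=[O:10])[O:3][CH2:8][O:4]2)c1`

`O=[N+]([O-])c1cccc([C:6]([CH:2]=[C:7]=[O:10])=[O:4])c1.FC(F)(F)[CH:8]=[O:3]>>O=[N+]([O-])c1cccc([C:6]2=[CH:2][C:7](=[O:10])[O:3][C@@H:8](C(F)(F)F)[O:4]2)c1`

The two reactions shown share their class: either one, taken from left to right as drawn, is a [4+2] cycloaddition of an alpha-oxoketene with a carbonyl compound to a 1,3-dioxin-4-one.

One group separates the two reactions: C8 of the hydrogen member carries a hydrogen atom where C8 of the trifluoromethyl member carries a trifluoromethyl group. On the left-hand side of each reaction stand two molecules. One is common to both members, an alpha-oxoketene in which C6 bears the nitrophenyl ring and the oxygen O4 and is joined through C2 to the ketene carbon C7 with its oxygen O10. The other is the carbonyl compound with its C8-O3 double bond: formaldehyde in the hydrogen member, trifluoroacetaldehyde in the trifluoromethyl member. On the right-hand side stands one molecule with a six-membered ring running through C6, C2, C7, O3, C8 and O4. Two bonds are new in it, in both members: O4-C8 and C7-O3. None of the bonds drawn on the left-hand side is lost altogether. C8-O3, O4-C6 and C2-C7 each drops to a single bond, and C6-C2 rises to a double bond. The changed group sits directly on C8, an atom whose bonds change, on both sides of each reaction. On the left-hand side C8 is the carbonyl carbon; on the right-hand side it is the ring atom between O3 and O4. In the trifluoromethyl member, this ring atom has four different substituents and is drawn as a stereocentre.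

Only the level changes; the reaction energies stay electronic and in the gas phase; two reaction energies within 1.0 kcal/mol of each other are too close to call; otherwise the more negative one is named as the lower; reactants and products keep the structures optimised at B3LYP-D3(BJ)/def2-SVP, at whichever level their energy is computed; both reaction energies are defined alike: the difference between the separate, relaxed molecules of the two sides, with the left-hand side subtracted. Taken at B3LYP-D3(BJ)/def2-SVP, the reaction energy is -35.8 kcal/mol in the hydrogen member's case and -35.0 kcal/mol in the trifluoromethyl member's; the two differ by 0.8 kcal/mol: too close to call. The reaction energies at ωB97M-V/def2-TZVP are -34.2 kcal/mol (the hydrogen member) and -32.8 kcal/mol (the trifluoromethyl member), so that the hydrogen member lies 1.4 kcal/mol lower. Run the trifluoromethyl member's reaction forwards and the hydrogen member's backwards, on paper: the energy of that exchange is the trifluoromethyl member's reaction energy less the hydrogen member's. The shifts from B3LYP-D3(BJ)/def2-SVP to ωB97M-V/def2-TZVP are +1.6 kcal/mol (the hydrogen member) and +2.2 kcal/mol (the trifluoromethyl member); the difference reads +0.8 kcal/mol at B3LYP-D3(BJ)/def2-SVP and +1.4 kcal/mol at ωB97M-V/def2-TZVP and so changes by 0.6 kcal/mol. For this class the count runs over 824 pairs, which draw on 468 reactions: the median shift of a reaction energy is 1.3 kcal/mol in size, the median change of a difference 0.6 kcal/mol; eight in ten differences change by 1.4 kcal/mol or less; a lower member is named at B3LYP-D3(BJ)/def2-SVP in 551 pairs; at ωB97M-V/def2-TZVP that member stays lower in 472, gives way in 1, and the call is too close in 78; this pair is one of the pairs counted for the class. For one more pair from the class, no correction is applied: the difference at B3LYP-D3(BJ)/def2-SVP is taken over at ωB97M-V/def2-TZVP, and eight times out of ten that misses by 1.4 kcal/mol or less; the lower member stays the lower in 472 of 551 pairs that can be ranked; one reaction energy alone shifts by 1.3 kcal/mol in the median, at least double the 0.6 kcal/mol of a difference; whether either level is right in itself, these counts do not say. In this pair the difference changes by 0.6 kcal/mol, within the rule's 1.4 kcal/mol; no ranking can be given at B3LYP-D3(BJ)/def2-SVP; at ωB97M-V/def2-TZVP the hydrogen member is the lower.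

How often such an estimate holds was counted on some computed cases of the class; for further cases it may hold less often.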